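The first partner, `[CH:1]#[N+:7][CH2-:5]`, is a chain of three heavy atoms. C1 is a terminal carbon with one hydrogen, drawn with a triple bond to N7; N7 carries the formal positive charge; C5 is a methylene end with the formal negative charge. The second partner, `CO/[CH:8]=[CH:2]/C`, is an alkene with unlike ends. C8 bears the methoxy group, C2 bears a methyl group, and the two substituents lie on opposite sides of the double bond as drawn. In the product `CO[C@H:8]1[CH:1]=[N:7][CH2:5][C@@H:2]1C` the atoms C8, C1, N7, C5 and C2 make up a five-membered ring.

Comparing the two sides of the equation gives the bond changes. C1-C8 forms, joining the terminal carbon of the three-atom chain to the methoxy-bearing carbon. C5-C2 forms, joining the methylene end to the methyl-bearing carbon. C8-C2 drops to a single bond, and the triple bond at C1 is drawn as a double bond in the ring. Both alkene carbons become stereocentres in the ring.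

The drawing leaves several things open. How high is the barrier? Where along the path does the transition state lie? How do the two new bonds stand relative to each other at that point? Does the path pass through one stage or through several?

Two conventions are needed to follow the path. On the bonding side, bond orders are Wiberg bond orders in the IAO basis. On the energy side, what follows is electronic energy at B3LYP-D3(BJ)/def2-SVP in the gas phase wherever nothing else is named, with each barrier counted from the complex of the two partners.

The quantities to watch on the reactant side of the summit are the two carbon-carbon distances between the partners and the bond order that each contact has acquired. In the calculation, 26% into the stretch of the path in which the bonds change, the electronic energy at B3LYP-D3(BJ)/def2-SVP in the gas phase stands at 13.8 kcal/mol above the complex of the two partners; C1-C8 is 2.50 Å long (bond order 0.18), C5-C2 is 2.45 Å long (0.20).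

The next matter is the location of the summit itself. According to the computed path, the transition state comes at 32% of the stretch of the path in which the bonds change. Counted in bond changes, judged by how far the bond changes have come, the transition state is early. The question about the two new bonds is settled at the same point: at the transition state, C5-C2 and C1-C8 are about equally far along.

Beyond the summit, the same two contacts are inspected again, with attention to their bond orders and to the energy relative to the starting complex. Here 52% into the stretch of the path in which the bonds change, the electronic energy at B3LYP-D3(BJ)/def2-SVP in the gas phase stands at 7.2 kcal/mol above the complex of the two partners; C1-C8 is 2.24 Å long (bond order 0.50), C5-C2 is 2.14 Å long (0.59). As for the profile as a whole, the path has a single stage.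

The height of the summit remains. The path's own level yields a barrier of 14.3 kcal/mol in electronic energy above the complex of the two partners at B3LYP-D3(BJ)/def2-SVP in the gas phase. A single-point evaluation on the same geometry returns a barrier of 16.1 kcal/mol in electronic energy above the complex of the two partners at ωB97M-V/def2-TZVP//B3LYP-D3(BJ)/def2-SVP in the gas phase.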